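What is the barrier of this step of one molecule in two kinds of calculation, where does it stand among its class, and what is to be allowed for on a next step of that class?

In `CC([C:3](N)=[O:5])[CH:4]([NH2:6])[CH2:2]O>>[H]/[N:6]=[CH:4]/C(C)[C:3](N)([OH:5])[CH2:2]O`, the amide group sits on C3 with O5 as its carbonyl oxygen, the amino group of N6 and the hydroxymethyl group of C2 sit on C4, and a carbon bearing a methyl group links C3 to C4. A carbon-carbon bond forms, a hydrogen-oxygen bond forms, a carbon-carbon bond breaks, a hydrogen-nitrogen bond breaks, a carbon-nitrogen single bond becomes a double bond and a carbon-oxygen double bond becomes a single bond: this step and the other members of its class, steps that start from one molecule, taken from a public data set and computed anew, share this pattern of bonds. The sorting looks at the changing bonds and at which of them share an atom, at nothing beyond in the molecule; the members hold up to 10 non-hydrogen atoms.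

The reactant is an open-chain amino alcohol that also carries a primary amide. N6 bears two hydrogens, one of them H6, and C4 bears one hydrogen. C4-C2 breaks and C2-C3 forms, which carries the hydroxymethyl group from C4 to C3. N6-H6 breaks and O5-H6 forms, which carries H6 from N6 to O5. C4-N6 rises to a double bond and C3-O5 drops to a single bond. At the saddle point, C2, C3, O5, H6, N6 and C4 make up a ring of six atoms. In the product, C3 bears a hydroxyl group, an amino group and the hydroxymethyl group, and C4 is an imine carbon with one hydrogen, double-bonded to N6, which bears one hydrogen.

Counted from the minimum at the reactant end of the path: electronic energies, gas phase, geometries from B3LYP-D3(BJ)/def2-SVP throughout. +5.4 kcal/mol: by so much this step's barrier moves from B3LYP-D3(BJ)/def2-SVP, 74.3 kcal/mol, to ωB97M-V/def2-TZVP, 79.7 kcal/mol. Its class, 60 steps computed alike, has a median of +4.8 kcal/mol for that change, with eight of ten from +2.3 kcal/mol to +8.0 kcal/mol: this step lies inside that span. The barrier at B3LYP-D3(BJ)/def2-SVP with the class's median added came within 3.2 kcal/mol of the barrier at ωB97M-V/def2-TZVP in eight of ten or more of these steps: allow for as much on a next step of the class. 5.4 kcal/mol is this step's miss with nothing added, 0.6 kcal/mol its miss with the median added (74.3 kcal/mol gives 79.1 kcal/mol, against 79.7 kcal/mol at ωB97M-V/def2-TZVP); the second is within the allowance. This step is itself among the 60 steps counted.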